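What happens to the bonds at the reacting atoms in the step `FC(F)(F)c1cccc(-[c:2]2[n:10][n:8][cH:6][n:3][n:9]2)c1.[CH:1]#[CH:4]>>FC(F)(F)c1cccc([C@@:2]23[N:10]=[N:8][C@@H:6]([N:3]=[N:9]2)[CH:4]=[CH:1]3)c1`, and how is its reaction energy corrected?

C2 carries a phenyl ring, and that ring has a trifluoromethyl group in the meta position. C6 carries one hydrogen, and C1 and C4 carry one hydrogen each. As drawn, from left to right, this step is a Diels-Alder reaction of an azine with an alkyne.

The azine on the left is a six-membered ring of four nitrogens and two carbons, a tetrazine, with its nitrogens in two adjacent pairs. The alkyne is acetylene, whose two carbons share a triple bond. On the right stands one molecule, `FC(F)(F)c1cccc([C@]23C=C[C@H](N=N2)N=N3)c1`, a bicyclic adduct that holds all the atoms of the two molecules on the left.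

Two bonds are new: C2-C1 forms and C6-C4 forms. Each joins a carbon of the azine to a carbon of the alkyne. No bond is gone as drawn. C2-N9, C2-N10, N3-C6 and N8-C6 each drop to a single bond. N9-N3 and N10-N8 each rise to a double bond, and C1-C4 drops to a double bond. Each of C2 and C6 passes from three bonded atoms to four, and each of C1 and C4 passes from two bonded atoms to three. In the product C2 and C6 are bridgehead carbons, linked by three bridges of two atoms each: C1-C4, N10-N8 and N9-N3. Both bridgeheads are drawn as stereocentres.

Throughout this class two molecules become one; each reaction energy is the difference between the separate, relaxed molecules of the two sides: what the product side has, less what the reactant side has; the geometries, the harmonic frequencies and the energies all come from one level, B3LYP-D3(BJ)/def2-SVP in the gas phase; each species counts as an ideal gas at 1 atm, 298.15 K; what is called the entropy term is minus the temperature times the change of entropy: plus where entropy is lost, minus where it is gained. In electronic energy the reaction energy is -37.5 kcal/mol, in free energy -23.3 kcal/mol: this step's correction comes to +14.2 kcal/mol. By itself the entropy term is +12.2 kcal/mol: of two molecules' translation and rotation only one molecule's is left in the product; the rest of the correction, +2.0 kcal/mol, is zero-point energy and thermal enthalpy. Over 30,148 computed steps of every class in which two molecules become one (up to 28 non-hydrogen atoms), the corrections have +18.1 kcal/mol as their median, and four in five of them lie from +16.0 kcal/mol to +19.8 kcal/mol; without a class to go by, the rule by the count of molecules gives the estimate: the electronic reaction energy plus 18.1 kcal/mol, with a margin of 2.1 kcal/mol. That count is mostly of cycloadditions, though, and a whole class of any kind can lie outside its margin, often at about 15 kcal/mol. In this one class 182 steps are counted: median correction +17.7 kcal/mol, four fifths of them between +15.7 kcal/mol and +19.3 kcal/mol; this step's own correction lies under that range. On a further step of the class the estimate of the reaction energy in free energy is its electronic reaction energy plus 17.7 kcal/mol, with a margin of 2.0 kcal/mol, and at least four in five of the counted corrections lie that near the median; a margin here is on the correction alone, not on the reaction energy's own accuracy. On this step the rule by the count of molecules gives -19.4 kcal/mol against -23.3 kcal/mol computed: 3.9 kcal/mol apart, outside the count's margin of 2.1 kcal/mol. Worked with the class's median, -37.5 kcal/mol plus 17.7 kcal/mol comes to -19.8 kcal/mol, which lies 3.5 kcal/mol from the computed -23.3 kcal/mol, outside the class's margin of 2.0 kcal/mol; here the class's rule comes nearer.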